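The forecaster could see the two drawn ends of this step, the list of bonds that change, and the question asked; it could see no length, no charge and no energy. The reactant is `C[C@@]1(C=O)CN1`, an aziridine whose quaternary ring carbon carries a methyl group and an aldehyde group. With labels the step reads `C[C@]1([CH:8]=O)N[CH2:9]1>>C[C@]1([C:8]#[O+])N[CH-:9]1.[H][H]`. C8 is the aldehyde carbon and bears H8. C9 is the ring methylene carbon and bears H9. The two carbons are not bonded to each other; the quaternary ring carbon lies between them. C8-H8 breaks, C9-H9 breaks, and H9-H8 forms, so that dihydrogen leaves. The other product, `C[C@@]1([C:8]#[O+])[CH-:9]N1`, is drawn with a positive formal charge on the oxygen triply bonded to C8 and a negative formal charge on C9. The reacting atoms form a ring of five atoms at the transition state.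

From these structures the forecaster reasoned that nothing in the reactant would ease the loss of dihydrogen. It reasoned that both hydrogens would have to be brought together across the span between the two carbons while both bonds to carbon give way. The forecaster judged that neither charged end of the product would be stabilised (mistakenly for the positive end, an acylium group stabilised by lone-pair donation from its oxygen), and that the step should therefore cost a great deal of energy. It expected a very high barrier for an elimination that separates charge in this way. The forecaster concluded that the transition state should be late. On the lengths, the forecaster thought that the aldehyde hydrogen would be the more easily transferred of the two. It therefore expected C8-H8 to be the shorter of the two breaking bonds at the saddle point.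

Geometry comes before energy. The calculation starts from a C9-H9 distance of 1.10 Å at the reactant end of the path and a C8-H8 distance of 1.12 Å. At the saddle point it gives lengths of 1.02 Å for H9-H8 and 1.51 Å for C9-H9 and 1.72 Å for C8-H8 at the transition state. The guess that C8-H8 would be the shorter of the two breaking bonds does not hold. For what follows, the bond orders are of Wiberg's kind, in the IAO basis and the charges are IAO charges, at B3LYP-D3(BJ)/def2-SVP. By that count C9-H9 has made 52% of its change in bond order at the transition state, and C8-H8 has made 64% of its change in bond order. For the new bond, H9-H8 has made 48% of its change in bond order. As to the course of the path, along the path the bonds change in one stage. The charges the calculation gives at the saddle point include H8 with a charge of -0.13 e at the transition state and C8 with a charge of 0.36 e.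

The height of the saddle point remains, and a convention is needed for it: energies are given in electronic energy at ωB97M-V/def2-TZVP//B3LYP-D3(BJ)/def2-SVP in the gas phase, unless something else is named, and a barrier is counted from the minimum at the reactant end of the path. The calculation gives a barrier of 131.3 kcal/mol in electronic energy above the minimum at the reactant end of the path at ωB97M-V/def2-TZVP//B3LYP-D3(BJ)/def2-SVP in the gas phase. For the whole step it gives a reaction energy of 102.8 kcal/mol in electronic energy between the minima at the two ends of the path at ωB97M-V/def2-TZVP//B3LYP-D3(BJ)/def2-SVP in the gas phase.

The guesses can now be taken one by one. On the height: the blind forecast of 122.0 kcal/mol for the barrier in electronic energy above the minimum at the reactant end of the path at ωB97M-V/def2-TZVP//B3LYP-D3(BJ)/def2-SVP in the gas phase came out 9.3 kcal/mol too low. On the ring carbon's bond to hydrogen: the blind forecast of 1.65 Å for C9-H9 at the transition state came out 0.14 Å too long, which counts as a hit. On the aldehyde carbon's bond to hydrogen: the forecast of 1.52 Å for C8-H8 came out 0.20 Å too short. On the place of the saddle point along the path: the blind forecast that the transition state would be late does not hold: the saddle point is central.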